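What was the forecaster's first thought on seeing `CCC(=O)c1c[cH:9][cH:3][cH:6][c:7]1[O:5][CH2:1][CH:2]=[CH2:11]>>CCC(=O)C1=C[CH:9]=[CH:3][C@@H:6]([CH2:11][CH:2]=[CH2:1])[C:7]1=[O:5]`? The forecaster reasoned that the benzene ring would have to give up its stabilisation. It expected only part of that cost to be repaid by the new carbonyl at C7 and the new carbon-carbon bond.

As drawn, from left to right, this step is a Claisen-type [3,3]-sigmatropic rearrangement of an allyl vinyl or allyl aryl ether, sulfide or amine.

Reading the drawing for my own notes: O5 joins ring carbon C7 to the allyl chain C1, C2, C11. C6 is the ring carbon beside C7 that bears a hydrogen, and the ring carbon on the other side of C7 bears the propionyl group. Across the arrow, C6-C11 forms and O5-C1 breaks. C7-O5 rises to a double bond, C1-C2 rises to a double bond and C2-C11 drops to a single bond. The six-membered carbon ring stays, now with a carbonyl at C7 and with C6 holding the allyl chain through C11.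

Back to the forecast. The forecaster concluded that the transition state should sit balanced between reactant and product, with roughly equal bond-order progress on both sides. The propionyl group was thought to pull slightly on the ring. It reasoned that this pull should make C6 a slightly weaker nucleophile and raise the barrier a little. The forecaster judged that the boat would suffer eclipsing and a poor alignment of the allyl end with C6. It thought these costs would put the boat above the chair. The forecaster pictured the forming carbon-carbon bond as looser than in the chair, and it expected the breaking carbon-oxygen bond to be well stretched already.

On to the calculation. The path runs in one stage, through a saddle point with a single imaginary frequency of 324i cm-1. C6-C11 makes up 56% of the stretching of the two forming and breaking bonds in the imaginary mode, and O5-C1 makes up 44% of the stretching of the two forming and breaking bonds in the imaginary mode. Six of the eight labelled atoms form a ring at the transition state, lying roughly as in the boat form of cyclohexane, and a bond that changes lies outside it.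

Start with the carbon-oxygen bond, the one drawn as breaking. The path opens with O5-C1 at 1.42 Å at the reactant end of the path. The optimised structure at the transition state has O5-C1 at 2.22 Å at the transition state. The forecast of 1.95 Å for O5-C1 is 0.27 Å shorter than the calculated value.

Then the carbon-carbon bond, the one drawn as forming. The path ends with C6-C11 at 1.57 Å at the product end of the path. Back at the transition state, the calculation has C6-C11 at 2.30 Å at the transition state. The forecast of 2.25 Å for C6-C11 is 0.05 Å shorter than the calculated value and counts as a hit.

Lengths alone leave the electrons out, so bond orders and charges go in next. The bond orders are of Wiberg's kind, in the IAO basis and the charges are IAO charges, at B3LYP-D3(BJ)/def2-SVP. The two drawn bonds carry a bond order of 0.32 for C6-C11 at the transition state and a bond order of 0.24 for O5-C1. The carbonyl and the allyl chain carry a bond order of 1.47 for C7-O5, a bond order of 1.53 for C1-C2 and a bond order of 1.43 for C2-C11. The remaining ring bonds carry a bond order of 1.17 for C6-C7, a bond order of 1.30 for C6-C3 and a bond order of 1.53 for C3-C9. For O5 the path goes from -0.33 e on O5 at the reactant end of the path to -0.46 e on O5 at the transition state. For C1 it goes from -0.04 e on C1 at the reactant end of the path to -0.16 e on C1 at the transition state.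

Which end of the shift moves ahead? At the transition state, O5-C1 is further along than C6-C11, and along the path C6-C11 lags behind O5-C1. In numbers, C6-C11 stands at 34% of its change in bond order at the transition state, while O5-C1 stands at 75% of its change in bond order. That is less even than the roughly equal bond-order progress that the forecaster expected. The two forming and breaking bonds have made 55% of their change in bond order on average. The same structure has a synchronicity of 0.63 at the transition state. Now the position of the saddle point between the two ends of the path. The blind forecast that the transition state would be central holds: the transition state is central.

Energies come last in these notes, and their convention goes in front of them. What follows is free energy (low modes after Grimme, 1 M) at ωB97M-V/def2-TZVP on geometries from B3LYP-D3(BJ)/def2-SVP in the gas phase wherever nothing else is named, with each barrier counted from the reactant at its lowest located minimum. Between the two sides of the step stands a reaction energy in free energy (low modes after Grimme, 1 M) between the separate, relaxed molecules of the two sides at ωB97M-V/def2-TZVP//B3LYP-D3(BJ)/def2-SVP in the gas phase that comes to 6.5 kcal/mol.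

Side note on continuum solvent, for my own later use. Going from the gas phase to a conductor-like polarizable continuum model of toluene at B3LYP-D3(BJ)/def2-SVP, in electronic energy, lowers the barrier, counted from the reactant at its lowest located minimum, by 1.1 kcal/mol. Going from the gas phase to a conductor-like polarizable continuum model of acetonitrile at B3LYP-D3(BJ)/def2-SVP, in electronic energy, lowers the barrier, counted from the reactant at its lowest located minimum, by 2.0 kcal/mol.

Last, the height of the climb itself. Keeping the structures of the saddle point and of the minima on both sides as B3LYP-D3(BJ)/def2-SVP gave them, the barrier in free energy (low modes after Grimme, 1 M) above the reactant at its lowest located minimum in the gas phase is 33.9 kcal/mol at B3LYP-D3(BJ)/def2-SVP, 32.2 kcal/mol at B3LYP-D3(BJ)/6-31G(d), 41.0 kcal/mol at M06-2X/6-311+G(d,p), 40.5 kcal/mol at ωB97X-D/def2-TZVP and 41.1 kcal/mol at ωB97M-V/def2-TZVP. The blind forecast of 36.0 kcal/mol for the barrier in free energy (low modes after Grimme, 1 M) above the reactant at its lowest located minimum at ωB97M-V/def2-TZVP//B3LYP-D3(BJ)/def2-SVP in the gas phase lies 5.1 kcal/mol under the calculated value.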